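`F[C+]([CH:3]=[CH2:8])[CH:1]=[CH2:7]`

A: In both reactions a cationic carbon carries two vinyl arms, and the methylene ends of those arms, C8 and C7, meet: `F[C+]([CH:3]=[CH2:8])[CH:1]=[CH2:7]>>FC1=[CH:1][CH2:7][CH2:8][CH+:3]1`. C8-C7 forms, and as drawn C8-C3 drops to a single bond, C1-C7 drops to a single bond and the bond from the fluorine-bearing carbon to C1 rises to a double bond. The product holds a five-membered ring.

B: And what differs?

A: The group on the cationic carbon. That drawing has the fluoro group there, and the partner reactant, `[CH2:8]=[CH:3][C+]([CH:1]=[CH2:7])c1ccc(F)cc1`, has the 4-fluorophenyl group. That carbon gains no bond and loses none. It is bonded to C1 and C3, and these carry C7 and C8.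

B: What can a group at that distance do to the barrier? Does the forming bond look any different with it?

A: Energies come first: unless something else is named, an energy here is an electronic energy at ωB97M-V/def2-TZVP on geometries from B3LYP-D3(BJ)/def2-SVP in the gas phase and a barrier is counted from the reactant at its lowest located minimum. In the calculation, from the 4-fluorophenyl member to the fluoro member the barrier in electronic energy above the reactant at its lowest located minimum at ωB97M-V/def2-TZVP//B3LYP-D3(BJ)/def2-SVP in the gas phase goes up by 3.6 kcal/mol, from 12.4 kcal/mol to 16.0 kcal/mol.

B: What do the energies at the level of the geometries give?

A: There, the barrier in electronic energy above the reactant at its lowest located minimum at B3LYP-D3(BJ)/def2-SVP in the gas phase for the 4-fluorophenyl member, 14.9 kcal/mol, is lower than that for the fluoro member, 18.7 kcal/mol.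

B: Now the transition states. C8-C7 is the bond that forms in both. How long is it at each saddle point?

A: C8-C7 at the transition state of the 4-fluorophenyl member, 2.11 Å, is shorter than that bond at the transition state of the fluoro member, 2.17 Å.

B: Where does each saddle point stand on its path, and what sits on the two methylene ends?

A: For the charges, the charges are IAO charges and the bond orders are of Wiberg's kind, in the IAO basis, at B3LYP-D3(BJ)/def2-SVP. On position, the transition state of the 4-fluorophenyl member is central, and the transition state of the fluoro member is early. The 4-fluorophenyl member shows a charge of -0.18 e on C8 at the transition state of the 4-fluorophenyl member and a charge of -0.18 e on C7. The fluoro member shows a charge of -0.16 e on C8 at the transition state of the fluoro member and a charge of -0.16 e on C7.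

B: Where does each step end?

A: With the ring closed, the reaction energy in electronic energy between the reactant and the product, each at its lowest located minimum at ωB97M-V/def2-TZVP//B3LYP-D3(BJ)/def2-SVP in the gas phase for the fluoro member, -10.1 kcal/mol, is higher than that for the 4-fluorophenyl member, -12.3 kcal/mol.

B: Back to the transition states: does the distance between the two methylene ends go along with the barrier here?

A: In this pair the lower barrier in electronic energy above the reactant at its lowest located minimum at ωB97M-V/def2-TZVP//B3LYP-D3(BJ)/def2-SVP in the gas phase goes with the shorter C8-C7 distance at the transition state.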